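The bonds to be made and broken are read from the reaction `[CH:2]#[N+:1][CH2-:4].C[C:8](C=O)=[CH2:9]>>C[C@:8]1(C=O)[CH2:4][N:1]=[CH:2][CH2:9]1`: C2-C9 and C4-C8 are the two new bonds, and no bond breaks outright. The three-atom partner is a chain of C2, N1 and C4. C2 is a terminal carbon that carries one hydrogen and is joined to N1 by a triple bond, N1 bears the formal positive charge, and C4 is a methylene end with the formal negative charge. The other partner is an alkene: C8 carries a methyl group and a formyl group, and C9 is its unsubstituted methylene end. Reading forward from these structures, each end of the chain meets one end of the alkene, C2 joining C9 and C4 joining C8. The C9-C8 bond drops to a single bond. The triple bond at N1 appears in the product as a double bond to C2, and N1 is then formally neutral. The product as drawn holds a five-membered ring of C8, C4, N1, C2 and C9, a cyclic imine. C8 now has four carbon neighbours: the methyl carbon, the formyl carbon, C4 and C9. It is a stereocentre as drawn. The methyl and formyl groups stay attached to C8 and take no part in the bond changes. In the transition state of this step, the formyl C=O is s-trans to the reacting C9-C8 double bond.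

Each number in a solvent rests on single points at the gas-phase geometries, in electronic energy at B3LYP-D3(BJ)/def2-SVP, and is set against the gas phase; the barrier is counted from the complex of the two partners; up to 0.5 kcal/mol counts as about the same. For this step the calculation finds a barrier of 4.5 kcal/mol in the gas phase. In acetonitrile the conductor-like model lowers the barrier by 1.3 kcal/mol and SMD lowers it by 0.8 kcal/mol. In toluene the conductor-like model lowers the barrier by 0.6 kcal/mol and SMD lowers it by 0.4 kcal/mol: the second counts as about the same as in the gas phase. Of the two solvents in the conductor-like model, acetonitrile gives the lower barrier, by 0.7 kcal/mol. The charges are IAO charges. The labelled atoms are C2, N1 and C4 of the three-atom chain and C8 and C9 of the alkene; at them C2-C9 and C4-C8 form, and C9-C8 drops to a single bond. The labelled atoms bear 0.14 e less charge, whatever its sign, at the transition state than at the reactant end of the path. Take 100 steps computed alike whose labelled atoms bear over 0.10 e less charge, signs aside, at the transition state: acetonitrile in the conductor-like model lowers the barrier in 31 of them, leaves it about the same in 36 and raises it in 33; this step is among the 31 with the lower barrier; in SMD acetonitrile lowers this step's barrier.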